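How much does the barrier of this step depend on the level of theory, for the reaction `C[CH:2]=[N+:4]=[N-:1].C[C:6](C)=[CH:5]C1CC1>>C[C@@H:2]1[N:4]=[N:1][C:6](C)(C)[C@H:5]1C1CC1`?

Let us begin with the bonds. C2-C5 has to form: it joins the carbon that carries the methyl group in the diazo compound to the alkene carbon that carries the cyclopropyl group. N1-C6 has to form as well: it joins the terminal nitrogen to the alkene carbon with its two methyl groups. Two bonds form. C2-N4 drops to a single bond, and C5-C6 drops to a single bond. The step drawn here, read from left to right, is a 1,3-dipolar cycloaddition of a diazo compound to an alkene. At the saddle point the reacting atoms form a ring of five atoms. That saddle point and the minima on both sides were optimised at B3LYP-D3(BJ)/def2-SVP, and every other level you will meet here is a single point on those optimised structures.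

Now your question can be put in two parts. How high is the barrier at the level of the optimisation? And how far do the barrier and the reaction energy differ from one level to the next?

What follows is electronic energy at B3LYP-D3(BJ)/def2-SVP in the gas phase, with each barrier counted from the separated molecules, wherever nothing else is named. The calculation arrives at a barrier of 13.2 kcal/mol at B3LYP-D3(BJ)/def2-SVP in the gas phase, in electronic energy, above the separated molecules. For the whole step, read from left to right, it has a -35.2 kcal/mol reaction energy at B3LYP-D3(BJ)/def2-SVP in the gas phase, in electronic energy, between the separate, relaxed molecules of the two sides.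

What part does the dispersion term play in that barrier? At B3LYP-D3(BJ)/def2-SVP, in electronic energy, the D3(BJ) dispersion term lowers the barrier, counted from the separated molecules, by 9.3 kcal/mol.

Let us take the other levels in order, one functional after another, and one basis set after another. The dispersion term now comes off. The next entry is a barrier of 22.5 kcal/mol at B3LYP/def2-SVP//B3LYP-D3(BJ)/def2-SVP in the gas phase, in electronic energy, above the separated molecules. For the whole step we then have a -26.0 kcal/mol reaction energy at B3LYP/def2-SVP//B3LYP-D3(BJ)/def2-SVP in the gas phase, in electronic energy, between the separate, relaxed molecules of the two sides.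

Now the basis set changes. Here the step shows a barrier of 21.4 kcal/mol at B3LYP/6-31G(d)//B3LYP-D3(BJ)/def2-SVP in the gas phase, in electronic energy, above the separated molecules. With B3LYP-D3(BJ)/def2-SVP as the reference, B3LYP/6-31G(d)//B3LYP-D3(BJ)/def2-SVP gives a barrier, counted from the separated molecules, that is 8.2 kcal/mol higher, in electronic energy in the gas phase. The two sides of the reaction are separated by a -29.1 kcal/mol reaction energy at B3LYP/6-31G(d)//B3LYP-D3(BJ)/def2-SVP in the gas phase, in electronic energy, between the separate, relaxed molecules of the two sides.

Next, a different functional arrives with a different basis set. The step now has a barrier of 15.6 kcal/mol at M06-2X/6-311+G(d,p)//B3LYP-D3(BJ)/def2-SVP in the gas phase, in electronic energy, above the separated molecules. With B3LYP-D3(BJ)/def2-SVP as the reference, M06-2X/6-311+G(d,p)//B3LYP-D3(BJ)/def2-SVP gives a barrier, counted from the separated molecules, that is 2.4 kcal/mol higher, in electronic energy in the gas phase. Its two sides are separated by a -42.1 kcal/mol reaction energy at M06-2X/6-311+G(d,p)//B3LYP-D3(BJ)/def2-SVP in the gas phase, in electronic energy, between the separate, relaxed molecules of the two sides.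

The last functional returns to the basis set of the optimisation. Here the calculation yields a barrier of 15.9 kcal/mol at ωB97X-D/def2-SVP//B3LYP-D3(BJ)/def2-SVP in the gas phase, in electronic energy, above the separated molecules. With B3LYP-D3(BJ)/def2-SVP as the reference, ωB97X-D/def2-SVP//B3LYP-D3(BJ)/def2-SVP gives a barrier, counted from the separated molecules, that is 2.7 kcal/mol higher, in electronic energy in the gas phase. For the whole step we finish with a -43.6 kcal/mol reaction energy at ωB97X-D/def2-SVP//B3LYP-D3(BJ)/def2-SVP in the gas phase, in electronic energy, between the separate, relaxed molecules of the two sides.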